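Let us put the step on the board: `Cl[C:7]([CH:3]=[CH2:8])=[CH2:1].CC(C)C(=O)[CH:2]=[CH2:4]>>CC(C)C(=O)[C@H:2]1[CH2:1][C:7](Cl)=[CH:3][CH2:8][CH2:4]1`.

Two new bonds have to be made: C8-C4 forms and C1-C2 forms. Three drawn double bonds have to give way: C8-C3, C7-C1 and C4-C2 each drop to a single bond. Meanwhile C3-C7 rises to a double bond. The step drawn here, read from left to right, is a Diels-Alder reaction.

Let us read the two sides carefully. C7 carries the chlorine, and it still carries it in the product. C2 carries the carbonyl group, whose carbon also bears an isopropyl group. In the product, C2, C1, C7, C3, C8 and C4 make up a ring of six carbons.

The saddle point and the minima on both sides were optimised at B3LYP-D3(BJ)/def2-SVP, in the gas phase. Every other level we use today is a single point on those geometries. At the saddle point the reacting atoms form a ring of six atoms. The shape is exo and s-cis, with the oxygen of the non-reacting carbonyl group on the same side of its bond to C2 as the double bond C4-C2.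

So we have some open questions. How high is the barrier at the geometry's own level? What do the other levels give on these same structures? And how far apart do those numbers lie?

Let us fix our convention on the board: unless something else is named, an energy here is an electronic energy at B3LYP-D3(BJ)/def2-SVP in the gas phase and a barrier is counted from the separated molecules. Our starting entry is a 9.5 kcal/mol barrier at B3LYP-D3(BJ)/def2-SVP in the gas phase, in electronic energy, above the separated molecules. The first single point brings an 11.7 kcal/mol barrier at M06-2X/6-31G(d)//B3LYP-D3(BJ)/def2-SVP in the gas phase, in electronic energy, above the separated molecules. The second brings a 15.9 kcal/mol barrier at ωB97M-V/def2-TZVP//B3LYP-D3(BJ)/def2-SVP in the gas phase, in electronic energy, above the separated molecules. The third brings a 13.6 kcal/mol barrier at ωB97X-D/def2-SVP//B3LYP-D3(BJ)/def2-SVP in the gas phase, in electronic energy, above the separated molecules.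

Now the reaction energies, taken in the same order. We begin with a reaction energy of -47.7 kcal/mol at B3LYP-D3(BJ)/def2-SVP in the gas phase, in electronic energy, between the separate, relaxed molecules of the two sides. Beneath it we write a reaction energy of -52.9 kcal/mol at M06-2X/6-31G(d)//B3LYP-D3(BJ)/def2-SVP in the gas phase, in electronic energy, between the separate, relaxed molecules of the two sides. The next line carries a reaction energy of -47.9 kcal/mol at ωB97M-V/def2-TZVP//B3LYP-D3(BJ)/def2-SVP in the gas phase, in electronic energy, between the separate, relaxed molecules of the two sides. The last line carries a reaction energy of -55.4 kcal/mol at ωB97X-D/def2-SVP//B3LYP-D3(BJ)/def2-SVP in the gas phase, in electronic energy, between the separate, relaxed molecules of the two sides.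

Let us go back to the barriers and set each single point against our starting entry, keeping the same order of levels. In electronic energy in the gas phase, the change from B3LYP-D3(BJ)/def2-SVP to M06-2X/6-31G(d)//B3LYP-D3(BJ)/def2-SVP raises the barrier, counted from the separated molecules, by 2.2 kcal/mol. Moving to the second single point, in electronic energy in the gas phase, the change from B3LYP-D3(BJ)/def2-SVP to ωB97M-V/def2-TZVP//B3LYP-D3(BJ)/def2-SVP raises the barrier, counted from the separated molecules, by 6.4 kcal/mol. And for the third, in electronic energy in the gas phase, the change from B3LYP-D3(BJ)/def2-SVP to ωB97X-D/def2-SVP//B3LYP-D3(BJ)/def2-SVP raises the barrier, counted from the separated molecules, by 4.1 kcal/mol.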